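Question: for the fragmentation `C[CH:2](C)[C:5](C)(C)[CH:4]=O>>C[C:2](C)=[C:5](C)C.O=[CH2:4]`, how high is the barrier at each of the levels applied to the same set of optimised structures?

Answer. In the reactant `C[CH:2](C)[C:5](C)(C)[CH:4]=O`, C5 is a quaternary carbon that carries two methyl groups, the aldehyde carbon C4 and the neighbouring carbon C2. C2 carries two methyl groups of its own and the hydrogen H2. C4 holds the carbonyl oxygen and one hydrogen. The products are the alkene `C[C:2](C)=[C:5](C)C`, with four methyl groups on its two central carbons, and `[CH2:4]=O`. To get there, C5-C4 breaks and C2-H2 breaks, while C4-H2 forms, so the aldehyde carbon leaves with the hydrogen that stood on C2. Between the two carbons that stay, C5-C2 rises to a double bond. At the saddle point the reacting atoms C2, H2, C4 and C5 form a ring of four atoms.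

The structures were optimised at B3LYP-D3(BJ)/def2-SVP, and every other level is a single point on them. What does each of these levels give for the climb to this saddle point? What does each give for the energy of the reaction? How large is each shift against the geometry's own level?

The convention comes before the energies: unless something else is named, an energy here is an electronic energy at B3LYP-D3(BJ)/def2-SVP in the gas phase, and a barrier is counted from the minimum at the reactant end of the path.

For the height of the saddle point, with the saddle point and the minima on both sides kept as optimised at B3LYP-D3(BJ)/def2-SVP, the barrier in electronic energy above the minimum at the reactant end of the path in the gas phase comes to 65.5 kcal/mol at B3LYP-D3(BJ)/def2-SVP, 65.5 kcal/mol at B3LYP/def2-SVP, 69.2 kcal/mol at M06-2X/def2-TZVP and 69.1 kcal/mol at ωB97M-V/def2-TZVP.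

Now the two ends of the path. The geometry's own level yields a reaction energy of 24.8 kcal/mol in electronic energy between the minima at the two ends of the path at B3LYP-D3(BJ)/def2-SVP in the gas phase. Next stands a reaction energy of 23.8 kcal/mol in electronic energy between the minima at the two ends of the path at B3LYP/def2-SVP//B3LYP-D3(BJ)/def2-SVP in the gas phase. The third level has a reaction energy of 26.7 kcal/mol in electronic energy between the minima at the two ends of the path at M06-2X/def2-TZVP//B3LYP-D3(BJ)/def2-SVP in the gas phase. The fourth has a reaction energy of 27.5 kcal/mol in electronic energy between the minima at the two ends of the path at ωB97M-V/def2-TZVP//B3LYP-D3(BJ)/def2-SVP in the gas phase.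

Then the shifts, in the same order of levels. Going from B3LYP-D3(BJ)/def2-SVP to B3LYP/def2-SVP//B3LYP-D3(BJ)/def2-SVP, in electronic energy in the gas phase, moves the barrier, counted from the minimum at the reactant end of the path, by 0.0 kcal/mol, which counts as about the same. Going from B3LYP-D3(BJ)/def2-SVP to M06-2X/def2-TZVP//B3LYP-D3(BJ)/def2-SVP, in electronic energy in the gas phase, raises the barrier, counted from the minimum at the reactant end of the path, by 3.6 kcal/mol. Going from B3LYP-D3(BJ)/def2-SVP to ωB97M-V/def2-TZVP//B3LYP-D3(BJ)/def2-SVP, in electronic energy in the gas phase, raises the barrier, counted from the minimum at the reactant end of the path, by 3.6 kcal/mol.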